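The forecaster's first thought on seeing the two structures went to the cyano groups on the alkene: two of them should make that molecule an excellent acceptor. As drawn, from left to right, this step is a 1,3-dipolar cycloaddition of an azomethine ylide to an alkene. Partner A is `[CH2-:4]/[N+:5](C)=[CH:8]\C(C)=O`, which bears C4, N5 and C8, and partner B is `N#C/[CH:9]=[CH:2]/C#N`, which bears C2 and C9.

A note to self on the drawings before going on. In partner A, N5 carries the formal plus charge and a methyl group, C4 is a methylene end with the formal minus charge, and C8 carries the acetyl group and one hydrogen. In partner B, C2 and C9 are joined by the double bond, and each carries one cyano group. Two bonds have to form: C8-C9 and C4-C2. C9-C2 drops to a single bond, and so does N5-C8. The product is a five-membered ring holding one nitrogen, with the acetyl group and both cyano groups on three neighbouring ring carbons.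

The forecaster expected partner A to be electron-rich at its ends, and a good frontier-orbital match should come from that. The acetyl group on C8 should drain some electron density from the dipole and push the barrier up a little. The forecaster judged the barrier from those two points. The forecaster expected the two forming bonds to differ in length at the transition state. It reasoned that C4 should be strongly nucleophilic as an unsubstituted methylene end. C4-C2 should therefore be the shorter of the two. The acetyl group should weaken the nucleophilicity of C8, so C8-C9 should be the longer one. The forecaster inferred an early transition state from an exothermic ring closure with a barrier of that height. Both forming bonds should then still be long, and the structure should resemble the reactants.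

Now the calculation, orbitals first. Partner A comes with the HOMO of partner A at -5.2 eV at B3LYP-D3(BJ)/def2-SVP and the LUMO of partner A at -1.3 eV at B3LYP-D3(BJ)/def2-SVP. Partner B comes with the HOMO of partner B at -8.5 eV at B3LYP-D3(BJ)/def2-SVP and the LUMO of partner B at -3.2 eV at B3LYP-D3(BJ)/def2-SVP. The gap from the HOMO of partner A to the LUMO of partner B at B3LYP-D3(BJ)/def2-SVP, 2.0 eV, is smaller than the gap from the HOMO of partner B to the LUMO of partner A at B3LYP-D3(BJ)/def2-SVP, 7.3 eV.

Then the path itself. The path has a single stage. The transition state on it has the carbonyl of the acetyl group s-cis to the N5-C8 bond.

For the energies, note that what follows is enthalpy at ωB97M-V/def2-TZVP on geometries from B3LYP-D3(BJ)/def2-SVP in the gas phase wherever nothing else is named, with each barrier counted from the separated molecules. Over the whole step the calculation gives a reaction energy of -52.9 kcal/mol in enthalpy between the separate, relaxed molecules of the two sides at ωB97M-V/def2-TZVP//B3LYP-D3(BJ)/def2-SVP in the gas phase. For the climb itself, the computed value is a 3.3 kcal/mol barrier in enthalpy above the complex of the two partners at ωB97M-V/def2-TZVP//B3LYP-D3(BJ)/def2-SVP in the gas phase. Alongside it comes a -3.9 kcal/mol barrier in enthalpy above the separated molecules at ωB97M-V/def2-TZVP//B3LYP-D3(BJ)/def2-SVP in the gas phase. The blind forecast of 9.0 kcal/mol for the barrier in enthalpy above the separated molecules at ωB97M-V/def2-TZVP//B3LYP-D3(BJ)/def2-SVP in the gas phase lies 12.9 kcal/mol over the calculated value.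

Geometry now. The optimised structure has a C8-C9 distance of 2.44 Å at the transition state. The forecast of 2.45 Å for C8-C9 is 0.01 Å longer than the calculated value and counts as a hit. The other new bond shows a C4-C2 distance of 2.28 Å. The forecast of 2.20 Å for C4-C2 is 0.08 Å shorter than the calculated value and counts as a hit. For scale, the path ends with a C8-C9 distance of 1.60 Å at the product end of the path and a C4-C2 distance of 1.56 Å.

Last, the electrons, where charges are IAO charges and bond orders are Wiberg bond orders in the IAO basis, at B3LYP-D3(BJ)/def2-SVP. Between the two molecules, partner A has given up 0.29 e of charge at the transition state, and partner B has taken up 0.29 e of charge at the transition state. The new bonds appear as C8-C9 with a bond order of 0.24 at the transition state and C4-C2 with a bond order of 0.33. The bonds inside the partners appear as C9-C2 with a bond order of 1.43 and C4-N5 with a bond order of 1.37. In terms of progress, C8-C9 stands at 22% of its change in bond order, and C4-C2 stands at 30% of its change in bond order. On average the two forming bonds stand at 26% of their change in bond order, and the structure has a synchronicity of 0.84 at the transition state. The blind forecast that the transition state would be early holds: the saddle point is early.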